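I start with what is drawn. One reaction is `CS(=O)(=O)[N:8]=[N+:1]=[N-:2].COB(OC)[C:4]#[CH:6]>>COB(OC)[c:4]1[n:2][n:1][n:8](S(C)(=O)=O)[cH:6]1`. The other is `CS(=O)(=O)[N:8]=[N+:1]=[N-:2].Fc1ccc([C:4]#[CH:6])cc1>>CS(=O)(=O)[n:8]1[n:1][n:2][c:4](-c2ccc(F)cc2)[cH:6]1`. The azide is the same in both, `CS(=O)(=O)[N:8]=[N+:1]=[N-:2]`, with the methanesulfonyl group on N8. Two bonds form: N8-C6 and N2-C4. C6 carries a hydrogen. C4 carries the group I am varying: dimethoxyboryl in one member, 4-fluorophenyl in the other. That group sits directly on an atom that gains a bond. N8, N1, N2, C4 and C6 make up the ring of five atoms in each drawn product.

What should the group do? The forecaster reasoned that the empty p orbital on boron would pull down the alkyne's empty orbital. It mistakenly expected C4 to become more electrophilic toward N2, whereas a π-accepting boryl group makes the far carbon, C6, the electrophilic one. It argued that the same orbital would accept electron density as the alkyne bends. The forecaster thought the 4-fluorophenyl ring would stay a mild conjugating group that would make bending costly. The forecaster expected the dimethoxyboryl member to have the lower barrier, and it guessed a definite size for the gap.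

Unless the sentence names something else, read every energy as electronic energy at ωB97M-V/def2-TZVP on geometries from B3LYP-D3(BJ)/def2-SVP in the gas phase and every barrier as measured from the separated molecules. On the order of the two members: the blind forecast that the dimethoxyboryl member would have the lower barrier holds: the barrier in electronic energy above the separated molecules at ωB97M-V/def2-TZVP//B3LYP-D3(BJ)/def2-SVP in the gas phase for the dimethoxyboryl member, 17.4 kcal/mol, is lower than that for the 4-fluorophenyl member, 21.0 kcal/mol. The blind forecast of 3.0 kcal/mol for the gap by which the dimethoxyboryl member would lie below the other, both barriers taken in electronic energy above the separated molecules at ωB97M-V/def2-TZVP//B3LYP-D3(BJ)/def2-SVP in the gas phase, came out 0.6 kcal/mol too small, which counts as a hit. I carry this forward: the barrier in electronic energy above the separated molecules at ωB97M-V/def2-TZVP//B3LYP-D3(BJ)/def2-SVP in the gas phase of the 4-fluorophenyl member lies 3.6 kcal/mol above that of the dimethoxyboryl member.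

Now I open each transition state, bond by bond. The charges are IAO charges and the bond orders are of Wiberg's kind, in the IAO basis, at B3LYP-D3(BJ)/def2-SVP. The group sits on C4. The bond to ask about is N2-C4, and its partner is N8-C6. N8-C6 and N2-C4 are about equally far along at the transition state of the dimethoxyboryl member. I put that question to the other member: at the transition state of the 4-fluorophenyl member, N8-C6 and N2-C4 are about equally far along. The transition state is early in both members. I check the overall measures next: the two members are about the same in the mean share of their change in bond order that the two forming bonds have made, the charge on N8, the charge on N2 and the synchronicity, all at the transition state.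

Now the alkyne carbons. C4 carries the group: the charge on C4 at the transition state of the dimethoxyboryl member, -0.17 e, is more negative than that at the transition state of the 4-fluorophenyl member, -0.05 e. C6 carries the hydrogen: the charge on C6 at the transition state of the dimethoxyboryl member, -0.14 e, is more positive than that at the transition state of the 4-fluorophenyl member, -0.17 e.

Where does the step end? Both members end with the ring closed. The reaction energy in electronic energy between the separate, relaxed molecules of the two sides at ωB97M-V/def2-TZVP//B3LYP-D3(BJ)/def2-SVP in the gas phase for the 4-fluorophenyl member, -66.5 kcal/mol, is lower than that for the dimethoxyboryl member, -63.6 kcal/mol. The barriers come back once more: the barrier in electronic energy above the separated molecules at B3LYP-D3(BJ)/def2-SVP in the gas phase for the dimethoxyboryl member, 11.2 kcal/mol, is lower than that for the 4-fluorophenyl member, 14.9 kcal/mol.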